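Which bonds have to change in `CCC(=O)c1cccc[c:5]1[N+:7]#[C-:1]>>CCC(=O)c1cccc[c:5]1[C:1]#[N:7]`? C5-C1 forms and C5-N7 breaks. As drawn, from left to right, this step is a rearrangement of an isocyanide to a nitrile. As drawn, C5 is a carbon of the six-membered ring, and it stands next to the ring carbon that carries the ketone group. On the left, N7 has a formal positive charge and C1 a formal negative one. On the right, neither atom has a formal charge, and the two atoms are joined to each other on both sides.

What has to be known? How high is the saddle point between these two minima, and how far does that number differ from one level to another? The saddle point and the minima on both sides were optimised at B3LYP-D3(BJ)/def2-SVP in the gas phase, and each other level here is a single point on those geometries. What follows is electronic energy at B3LYP-D3(BJ)/def2-SVP in the gas phase wherever nothing else is named, with each barrier counted from the reactant at its lowest located minimum. For the height itself, the calculation finds a 41.9 kcal/mol barrier in electronic energy above the reactant at its lowest located minimum at B3LYP-D3(BJ)/def2-SVP in the gas phase. The two ends of the step are separated by a reaction energy of -19.3 kcal/mol in electronic energy between the separate, relaxed molecules of the two sides at B3LYP-D3(BJ)/def2-SVP in the gas phase.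

What part of this belongs to the dispersion term? Removing that term yields a 41.5 kcal/mol barrier in electronic energy above the reactant at its lowest located minimum at B3LYP/def2-SVP//B3LYP-D3(BJ)/def2-SVP in the gas phase. For the whole step, those geometries yield a reaction energy of -19.6 kcal/mol in electronic energy between the separate, relaxed molecules of the two sides at B3LYP/def2-SVP//B3LYP-D3(BJ)/def2-SVP in the gas phase. At B3LYP-D3(BJ)/def2-SVP, in electronic energy, the D3(BJ) dispersion term moves the barrier, counted from the reactant at its lowest located minimum, by 0.4 kcal/mol, which counts as about the same.

Now the basis set has to be tested, with the dispersion term kept. What does B3LYP-D3(BJ)/6-31G(d) give? On the same geometries there is a 38.8 kcal/mol barrier in electronic energy above the reactant at its lowest located minimum at B3LYP-D3(BJ)/6-31G(d)//B3LYP-D3(BJ)/def2-SVP in the gas phase. The whole step comes to a reaction energy of -21.3 kcal/mol in electronic energy between the separate, relaxed molecules of the two sides at B3LYP-D3(BJ)/6-31G(d)//B3LYP-D3(BJ)/def2-SVP in the gas phase. Going from B3LYP-D3(BJ)/def2-SVP to B3LYP-D3(BJ)/6-31G(d)//B3LYP-D3(BJ)/def2-SVP, in electronic energy in the gas phase, lowers the barrier, counted from the reactant at its lowest located minimum, by 3.1 kcal/mol.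

What does M06-2X/6-311+G(d,p) give? On those geometries the answer is a 37.3 kcal/mol barrier in electronic energy above the reactant at its lowest located minimum at M06-2X/6-311+G(d,p)//B3LYP-D3(BJ)/def2-SVP in the gas phase. For the two ends there is a reaction energy of -20.0 kcal/mol in electronic energy between the separate, relaxed molecules of the two sides at M06-2X/6-311+G(d,p)//B3LYP-D3(BJ)/def2-SVP in the gas phase. Going from B3LYP-D3(BJ)/def2-SVP to M06-2X/6-311+G(d,p)//B3LYP-D3(BJ)/def2-SVP, in electronic energy in the gas phase, lowers the barrier, counted from the reactant at its lowest located minimum, by 4.7 kcal/mol.

And M06-2X/def2-TZVP? Here the calculation brings a 38.0 kcal/mol barrier in electronic energy above the reactant at its lowest located minimum at M06-2X/def2-TZVP//B3LYP-D3(BJ)/def2-SVP in the gas phase. The two ends are separated by a reaction energy of -19.5 kcal/mol in electronic energy between the separate, relaxed molecules of the two sides at M06-2X/def2-TZVP//B3LYP-D3(BJ)/def2-SVP in the gas phase. Going from B3LYP-D3(BJ)/def2-SVP to M06-2X/def2-TZVP//B3LYP-D3(BJ)/def2-SVP, in electronic energy in the gas phase, lowers the barrier, counted from the reactant at its lowest located minimum, by 3.9 kcal/mol.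

One question remains: what does PBE0-D3(BJ)/def2-TZVP give? The same geometries yield a 37.7 kcal/mol barrier in electronic energy above the reactant at its lowest located minimum at PBE0-D3(BJ)/def2-TZVP//B3LYP-D3(BJ)/def2-SVP in the gas phase. The whole step comes to a reaction energy of -21.5 kcal/mol in electronic energy between the separate, relaxed molecules of the two sides at PBE0-D3(BJ)/def2-TZVP//B3LYP-D3(BJ)/def2-SVP in the gas phase. Going from B3LYP-D3(BJ)/def2-SVP to PBE0-D3(BJ)/def2-TZVP//B3LYP-D3(BJ)/def2-SVP, in electronic energy in the gas phase, lowers the barrier, counted from the reactant at its lowest located minimum, by 4.2 kcal/mol.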